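Student: How do these two molecules join into a four-membered ring?

Tutor: Of the two new ring bonds, which one is made first? Here is the step as drawn: `O=[C:2]=[C:3](F)F.FC(F)(F)[C:1]#[C:8]Cc1ccccc1>>O=[C:2]1[C:3](F)(F)[C:1](C(F)(F)F)=[C:8]1Cc1ccccc1`

As drawn, from left to right, this step is a [2+2] cycloaddition of a ketene with an alkyne to a cyclobutenone. Partner A is `O=[C:2]=[C:3](F)F`, which bears C2 and C3, and partner B is `FC(F)(F)[C:1]#[C:8]Cc1ccccc1`, which bears C1 and C8.

Look at the atoms that have to react. In partner A, C2 bears the oxygen and is doubly bonded to C3, and C3 bears two fluorines. In partner B, C1 bears the trifluoromethyl group and is triply bonded to C8, and C8 bears a methylene group that carries a phenyl ring. Two bonds form: C3-C1 and C2-C8. C3-C2 drops to a single bond, and C8-C1 ends as a double bond. Each new bond joins an atom of partner A to an atom of partner B. Do C3-C1 and C2-C8 grow at one pace, or does one of them run ahead? Which partner hands electrons to the other? How high is the barrier, and where does the step end?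

Start with the lengths. The optimised saddle point has 2.74 Å for C3-C1 and 1.92 Å for C2-C8 at the transition state. The path closes with C3-C1 measuring 1.52 Å at the product end of the path and C2-C8 measuring 1.51 Å.

Charges are IAO charges and bond orders are Wiberg bond orders in the IAO basis, at B3LYP-D3(BJ)/def2-SVP. How far has each new bond come on that count? C2-C8 has covered 36% of the way to its product bond order at the transition state, while C3-C1 has covered 10% of the way to its product bond order. The two bonds that give up order stand at C3-C2 with a bond order of 1.44 and C8-C1 with a bond order of 2.37. Where between the two ends does this structure lie? The saddle point is early. Is there an intermediate on the way? The path runs in two stages through a single transition state, with no minimum between them. And the sequence? Along the path C2-C8 changes before C3-C1. What moves at the saddle point? The calculation finds a single imaginary frequency of 355i cm-1, and of the stretching of the two forming bonds in the imaginary mode, C2-C8 makes up 98%.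

Which partner gives electrons? Partner B has given up 0.17 e of charge at the transition state, and partner A has taken up 0.17 e of charge at the transition state. On the orbital side, the gap from the HOMO of partner B to the LUMO of partner A at B3LYP-D3(BJ)/def2-SVP, 4.4 eV, is smaller than the gap from the HOMO of partner A to the LUMO of partner B at B3LYP-D3(BJ)/def2-SVP, 5.9 eV.

Now the energies. Unless something else is named, barriers are counted from the complex of the two partners and given in electronic energy, in the gas phase, at ωB97M-V/def2-TZVP//B3LYP-D3(BJ)/def2-SVP. How high is the step? The computed climb is a 15.7 kcal/mol barrier at ωB97M-V/def2-TZVP//B3LYP-D3(BJ)/def2-SVP in the gas phase, in electronic energy, above the complex of the two partners. And where does it end? The ring closes with a reaction energy of -68.5 kcal/mol at ωB97M-V/def2-TZVP//B3LYP-D3(BJ)/def2-SVP in the gas phase, in electronic energy, between the minima at the two ends of the path.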